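The cyclobutyl member: `CC(C)/[CH:3]=[S+:6]/[O-:4].C1CC([CH:8]=[CH2:1])C1>>CC(C)[C@@H:3]1[S:6][O:4][C@@H:8](C2CCC2)[CH2:1]1`

The 2-fluorophenyl member: `CC(C)/[CH:3]=[S+:6]/[O-:4].Fc1ccccc1[CH:8]=[CH2:1]>>CC(C)[C@@H:3]1[S:6][O:4][C@@H:8](c2ccccc2F)[CH2:1]1`

Each of the two reactions drawn here, read from left to right, is a 1,3-dipolar cycloaddition of a sulfine (a thiocarbonyl oxide) to an alkene.

What stays the same in the two reactions is the sulfine `CC(C)/[CH:3]=[S+:6]/[O-:4]` and the way it is joined to an alkene. In the sulfine, C3 carries an isopropyl group and one hydrogen and is double-bonded to S6; S6 bears a formal positive charge and is bonded to O4, which bears a formal negative charge. The three atoms C3, S6 and O4 make up the dipole. The alkene in each case is monosubstituted: C1 is a terminal methylene carbon double-bonded to C8, and C8 carries one hydrogen and the substituent. In the cyclobutyl member and the 2-fluorophenyl member alike, two bonds form: C3-C1 forms at one end of the dipole, and O4-C8 forms at the other. C3-S6 drops to a single bond, and C1-C8 drops to a single bond. The one group that differs stands on C8, an atom at which a new bond forms. In the cyclobutyl member it is a ring of four carbon atoms, bonded to C8 through one ring carbon. In the 2-fluorophenyl member it is a benzene ring bonded to C8 through one ring carbon, with a fluorine atom on the neighbouring ring carbon. Each product is a five-membered ring of C3, S6, O4, C8 and C1, with sulfur bonded to oxygen; the isopropyl group remains on C3, the varied group remains on C8, and the two formal charges are gone.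

Either member's barrier starts from the separated molecules; which barrier is the lower is said only for gaps over 1.0 kcal/mol; both levels are asked on one set of geometries, optimised at B3LYP-D3(BJ)/def2-SVP; the barriers are told in electronic energy, in the gas phase. Each member's transition state is the exo one; the endo paths are not compared here. At B3LYP-D3(BJ)/def2-SVP, the cyclobutyl member has a barrier of 7.3 kcal/mol and the 2-fluorophenyl member one of 5.4 kcal/mol; the gap is 1.9 kcal/mol, and the lower barrier is the 2-fluorophenyl member's. At ωB97M-V/def2-TZVP one finds a barrier of 18.2 kcal/mol for the cyclobutyl member and of 17.5 kcal/mol for the 2-fluorophenyl member; at 0.7 kcal/mol apart the two are too close to call. The cyclobutyl member's barrier moves by +10.9 kcal/mol from B3LYP-D3(BJ)/def2-SVP to ωB97M-V/def2-TZVP, the 2-fluorophenyl member's by +12.1 kcal/mol: the gap (the 2-fluorophenyl member's barrier less the cyclobutyl member's) goes from -1.9 kcal/mol to -0.7 kcal/mol and so moves by 1.2 kcal/mol. Among 436 counted pairs that 356 reactions of the class form, the same change of level moves a barrier by 11.6 kcal/mol in the median and a pair's gap by 0.7 kcal/mol, sizes without sign; eight of ten gaps move by 1.1 kcal/mol or less; 297 of the pairs have a gap that is called at B3LYP-D3(BJ)/def2-SVP: at ωB97M-V/def2-TZVP the order is kept in 249 of these, turned round in none and too close to call in 48; this pair is one of those counted. Should a further pair of this class come up, the gap at B3LYP-D3(BJ)/def2-SVP carries over to ωB97M-V/def2-TZVP as it is, within 1.1 kcal/mol in eight cases of ten; a barrier by itself moves by 11.6 kcal/mol in the median, at least twice as far as a gap (0.7 kcal/mol); what is counted is how the change of level carries through a pair, not the error of either level. Here the gap moves by 1.2 kcal/mol and so lies beyond the 1.1 kcal/mol that eight of ten keep; the order of the two is called at B3LYP-D3(BJ)/def2-SVP and too close to call at ωB97M-V/def2-TZVP.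

How often such an estimate holds was counted on some computed cases of the class; for further cases it may hold less often.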